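A: Start from the drawings. The hydrogen member is `C/[CH:1]=[CH:9]\[CH:5]=[CH:4]/N`, the hydroxy member `C/[CH:1]=[CH:9]\[CH:5]=[C:4](/N)O`. Both are chains of four reacting carbons, C1, C9, C5 and C4. C1 carries a methyl group, C4 an amino group.

B: And the one change?

A: It stands on C4 itself, an atom that gains a bond. In one member C4 bears a hydrogen beside the amino group, in the other a hydroxy group. C4-C1 forms, and a four-membered ring results: `CC1C=CC1N` and `CC1C=CC1(N)O`.

B: What would one say from the structures alone?

A: A forecaster reasoned that both ends of the chain would twist in the same sense as the ring closes. It reasoned that each end would then turn one group inward and one outward. With hydrogen on C4, the forecaster mistakenly expected the hydrogen to go inward and the amino group outward, whereas the drawn Z geometry of C5-C4 fixes the amino group inward and the hydrogen outward. With two heteroatom groups on C4, one of them would have to turn inward, and the forecaster expected repulsion against the developing bond and the methyl group. It also thought that the starting chain with both lone-pair groups would be stabilised by conjugation, and that this would be partly given up on the way to the saddle point. On both counts the forecaster expected the hydrogen member to have the lower barrier.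

B: Conventions before any energy, please.

A: Throughout, barriers are counted from the minimum at the reactant end of the path; unless something else is named they are given in electronic energy, in the gas phase, at ωB97M-V/def2-TZVP//B3LYP-D3(BJ)/def2-SVP. On which member comes out below, the blind forecast that the hydrogen member would have the lower barrier does not hold: the barrier in electronic energy above the minimum at the reactant end of the path at ωB97M-V/def2-TZVP//B3LYP-D3(BJ)/def2-SVP in the gas phase for the hydroxy member, 49.0 kcal/mol, is lower than that for the hydrogen member, 59.1 kcal/mol.

B: The size of the difference?

A: In the calculation, the barrier in electronic energy above the minimum at the reactant end of the path at ωB97M-V/def2-TZVP//B3LYP-D3(BJ)/def2-SVP in the gas phase of the hydroxy member lies 10.1 kcal/mol below that of the hydrogen member. The blind forecast of 4.0 kcal/mol for the gap by which the hydrogen member would lie below the other, both barriers taken in electronic energy above the minimum at the reactant end of the path at ωB97M-V/def2-TZVP//B3LYP-D3(BJ)/def2-SVP in the gas phase, came out 14.1 kcal/mol too large.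

B: Now the two saddle points. The new bond is the one that touches the changed carbon.

A: For its length, C4-C1 at the transition state of the hydroxy member, 2.24 Å, is shorter than that bond at the transition state of the hydrogen member, 2.28 Å. As to position along the path, the transition state is central in both members.

B: Where does each step end?

A: At the product minima, the reaction energy in electronic energy between the minima at the two ends of the path at ωB97M-V/def2-TZVP//B3LYP-D3(BJ)/def2-SVP in the gas phase for the hydroxy member, 15.7 kcal/mol, is higher than that for the hydrogen member, 12.6 kcal/mol.

B: Then the charges on the two ends of the forming bond.

A: A definition beforehand: bond orders are Wiberg bond orders in the IAO basis and charges are IAO charges, at B3LYP-D3(BJ)/def2-SVP. On the substituted carbon, the charge on C4 at the transition state of the hydrogen member, 0.02 e, is more negative than that at the transition state of the hydroxy member, 0.34 e. At the methyl-bearing end, the charge on C1 at the transition state of the hydrogen member, -0.18 e, is more positive than that at the transition state of the hydroxy member, -0.23 e.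

B: Which charge on C1 goes with which barrier in this pair?

A: In this pair the lower barrier in electronic energy above the minimum at the reactant end of the path at ωB97M-V/def2-TZVP//B3LYP-D3(BJ)/def2-SVP in the gas phase goes with the more negative charge on C1 at the transition state.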